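In `Clc1ccccc1C[C:5]#[CH:1].C[S:4][OH:6]>>C[S@:4](/[CH:1]=[CH:5]/Cc1ccccc1Cl)=[O:6]`, the left side holds two molecules. One is a terminal alkyne: C1 carries a single hydrogen, C5 carries a methylene group, and that methylene group links C5 to a benzene ring with a chlorine on the ring carbon next to the point of attachment. The other has a methyl group on S4, and S4 is joined to O6, which carries H6. On the right side S4 still bears its methyl group and O6, and it is now joined to C1 as well. C1 keeps its hydrogen, while C5 keeps the methylene group and has gained H6. C5-C1 is drawn triple on the left and double on the right, and S4-O6 single on the left and double on the right.

The step drawn here, read from left to right, is a syn addition of a sulfenic acid to an alkyne over five centres, giving the vinyl sulfoxide.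

Read across the arrow, two bonds form, C5-H6 and C1-S4, and one breaks, O6-H6. H6 is the one atom common to C5-H6 and O6-H6. The methylene group separates the ring from C5, and no bond of the ring changes as drawn. The drawing settles which atoms end up joined to which; it leaves open where on the path the energy maximum falls and how the motion of H6 is timed.

By bond order is meant the Wiberg bond order in the IAO basis, by charge the IAO charge. Here the level is B3LYP-D3(BJ)/def2-SVP in the gas phase, energies are told in electronic energy and a barrier is measured from the complex of the two partners, save where something else is named.

The atoms to look at are H6, O6, C5, S4 and C1. In the calculation, 1% of the way along the stretch of the path in which the bonds change, the electronic energy at B3LYP-D3(BJ)/def2-SVP in the gas phase lies 10.1 kcal/mol above the complex of the two partners; C5-H6 measures 1.99 Å (bond order 0.06), C1-S4 measures 2.77 Å (0.08), O6-H6 measures 0.99 Å (0.80).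

Where does the transition state lie? The transition state is reached at 44% of the stretch of the path in which the bonds change. Judged by how far the bond changes have come, the transition state is early. The calculation arrives at a barrier that comes to 20.1 kcal/mol in electronic energy above the complex of the two partners at B3LYP-D3(BJ)/def2-SVP in the gas phase. Beside it stands a barrier that comes to 23.0 kcal/mol in electronic energy above the complex of the two partners at ωB97M-V/def2-TZVP//B3LYP-D3(BJ)/def2-SVP in the gas phase.

Along the path the bonds change in one stage. Do O6-H6 and C5-H6 change together or one after the other? Along the path O6-H6 and C5-H6 change together. And at the transition state itself, which of O6-H6 and C5-H6 is further along? At the transition state, O6-H6 and C5-H6 are about equally far along.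

The atoms to look at next are again H6 and S4, with O6, C5 and C1 as their partners. In the computed profile, 74% of the way along the stretch of the path in which the bonds change, the electronic energy at B3LYP-D3(BJ)/def2-SVP in the gas phase lies 1.6 kcal/mol above the complex of the two partners; C5-H6 measures 1.11 Å (bond order 0.82), C1-S4 measures 2.05 Å (0.74), O6-H6 measures 1.72 Å (0.10). From the point at 74% of that stretch the energy has 17.3 kcal/mol yet to fall to the minimum at the product end of the path. The whole step has a reaction energy that comes to -15.7 kcal/mol in electronic energy between the minima at the two ends of the path at B3LYP-D3(BJ)/def2-SVP in the gas phase. Oxidised sulfur needs a larger basis than def2-SVP. On the same geometries the more reliable ωB97M-V/def2-TZVP gives this step a reaction energy of -23.9 kcal/mol.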